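`CC(C)CC[N:2](C)C.[CH3:4][Br:1]`

N2 in `CC(C)CC[N:2](C)C` carries two methyl groups and a branched five-carbon chain, and it is a neutral tertiary nitrogen. C4 in `[CH3:4][Br:1]` carries three hydrogens and Br1. The step as a whole is `CC(C)CC[N:2](C)C.[CH3:4][Br:1]>>CC(C)CC[N+:2](C)(C)[CH3:4].[Br-:1]`. N2-C4 forms and C4-Br1 breaks. On the right side N2 bears a formal positive charge, and Br1 stands alone as an anion. As drawn, from left to right, this step is a Menshutkin reaction (an amine with an alkyl halide).

What barrier would these structures lead one to? The forecaster reasoned that the two small methyl groups would keep N2 accessible. The forecaster thought that the chain would donate electron density to N2 and that its branch would stand too remote to matter. The forecaster judged that C4 would flatten easily in the transition state and that bromide would be a good leaving group. The forecaster argued that these features would decide the height of the barrier.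

How should the two bonds move? The forecaster assumed that they would change in a single stage through one transition state. The forecaster reasoned that C4-Br1 would change first. It argued that charge separation would encourage bromide to leave early and that the lone pair of N2 would engage only after C4 had inverted. The forecaster reasoned that an exothermic step should have an early transition state.

Two conventions apply from here on. Energies are given in electronic energy at B3LYP-D3(BJ)/ma-def2-SVP (with p functions on hydrogen) in a conductor-like polarizable continuum model of acetonitrile, unless something else is named, and a barrier is counted from the complex of the two partners; the geometries were optimised in that medium too. By bond order is meant the Wiberg bond order in the IAO basis, by charge the IAO charge.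

Where on the path does the transition state lie? The transition state lies at 35% of the stretch of the path in which the bonds change. The atoms to look at there are N2, C4 and Br1: at 35% of the stretch of the path in which the bonds change the electronic energy at B3LYP-D3(BJ)/ma-def2-SVP (with p functions on hydrogen) in a conductor-like polarizable continuum model of acetonitrile is 5.4 kcal/mol above the complex of the two partners, with N2-C4 at 2.26 Å (bond order 0.28), C4-Br1 at 2.31 Å (0.62). The blind forecast that the transition state would be early holds: judged by how far the bond changes have come, the transition state is early.

How high is the climb? The calculation finds a barrier in electronic energy above the complex of the two partners at B3LYP-D3(BJ)/ma-def2-SVP (with p functions on hydrogen) in a conductor-like polarizable continuum model of acetonitrile that comes to 5.4 kcal/mol. Beside that figure stands a barrier in electronic energy above the complex of the two partners at ωB97M-V/def2-TZVP//B3LYP-D3(BJ)/ma-def2-SVP (with p functions on hydrogen) in a conductor-like polarizable continuum model of acetonitrile that comes to 10.0 kcal/mol. On the height, the blind forecast of 17.0 kcal/mol for the barrier in electronic energy above the complex of the two partners at B3LYP-D3(BJ)/ma-def2-SVP (with p functions on hydrogen) in a conductor-like polarizable continuum model of acetonitrile lies 11.6 kcal/mol over the calculated value.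

How many stages does the path run in? The blind forecast that the path would run in one stage holds: along the path the bonds change in one stage.

And do the bonds change together or one after the other? The forecast that C4-Br1 would change before N2-C4 along the path has the numbers leaning in its favour: the bond orders at the transition state put C4-Br1 ahead, though not by enough on every measure for a firm call.

Next, the bonds N2-C4 and C4-Br1 again: at 98% of the stretch of the path in which the bonds change the electronic energy at B3LYP-D3(BJ)/ma-def2-SVP (with p functions on hydrogen) in a conductor-like polarizable continuum model of acetonitrile is 23.9 kcal/mol below the complex of the two partners, with N2-C4 at 1.58 Å (bond order 0.88), C4-Br1 at 2.87 Å (0.05).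

The point at 98% of that stretch is not the path's end: its energy stands 7.9 kcal/mol above the minimum at the product end of the path. The step as a whole has a reaction energy of -31.8 kcal/mol in electronic energy between the minima at the two ends of the path at B3LYP-D3(BJ)/ma-def2-SVP (with p functions on hydrogen) in a conductor-like polarizable continuum model of acetonitrile.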